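`NC(N)[CH2:7][CH2:4][NH2:6]`

The bonds to make and break, C7-H4 on the one side, C4-H4 and C7-C4 on the other, can be read straight off the drawing: `NC(N)[CH2:7][CH2:4][NH2:6]>>[NH2+:6]=[CH-:4].NC(N)[CH3:7]`. The steps of one class all share one pattern of changing bonds between the same elements; in this step a carbon-hydrogen bond forms, a carbon-carbon bond breaks, a carbon-hydrogen bond breaks and a carbon-nitrogen single bond becomes a double bond; the members are steps that start from one molecule, taken from two public data sets and computed anew. Membership goes by the changing bonds and by which of them share an atom, not by what else the molecule bears; the largest member has 10 non-hydrogen atoms.

The starting material is an open chain of three carbons carrying three amino groups. One end carbon is unlabelled and holds two of those amino groups; it is joined to C7, a methylene carbon. C7 is joined to C4, the other end carbon, also a methylene, which holds the third amino group through N6 and has two hydrogens, one of them the former H4. H4 starts on C4 and ends on C7, and the one molecule gives two. One product has just two heavy atoms, joined by the new C4-N6 double bond: C4 holds one hydrogen and a formal negative charge, N6 holds two hydrogens and a formal positive charge. The other product is a two-carbon chain in which C7 is a methyl carbon, with the former H4 as its third hydrogen, joined to the carbon with two amino groups. At the saddle point C7, C4 and H4 form a ring, and N6 lies outside it.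

One level throughout, B3LYP-D3(BJ)/def2-SVP, geometries and harmonic frequencies included; 298.15 K, an ideal gas at 1 atm; in this class one molecule passes through the saddle point; each barrier is taken from the minimum at the reactant end of the path. Three terms lead from the electronic barrier to the free energy of activation: zero-point energy, thermal enthalpy, and minus the temperature times the entropy, each as a change. This step's barrier is 77.7 kcal/mol in electronic energy and 71.9 kcal/mol in free energy: a correction of -5.8 kcal/mol. -1.1 kcal/mol is the entropy term by itself: translation and nearly all rotation of the single molecule carry through to the saddle point unchanged. -5.5 kcal/mol is the median correction over 89 of the class's steps, and -6.4 kcal/mol to -4.3 kcal/mol holds four in five of them; the step told here lies inside that range. Taking 5.5 kcal/mol off the electronic barrier of each of these steps gave the one in free energy to within 1.2 kcal/mol in at least four cases in five: the margin to keep. The rule's answer for this step is 72.2 kcal/mol, the calculated barrier 71.9 kcal/mol; they part by 0.3 kcal/mol: inside the margin.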